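Start with what sits at the reacting atoms. The nitrile imine `CC[C:1]#[N+:3][N-:7]C` carries an ethyl group on C1 and a methyl group on N7, the two ends of its three-atom chain. Its partner `COC[C:8]#[N:2]` carries a methoxymethyl group on C8, while N2, at the far end of the cyano group, carries no group at all. The product side holds one molecule, `CC[c:1]1[n:3][n:7](C)[c:8](COC)[n:2]1`. As drawn, from left to right, this step is a 1,3-dipolar cycloaddition of a nitrile imine to a cyano group. Now, what do you notice about the formal charges on the left? N3 carries a plus and N7 a minus. On the right, you will find no formal charge on any atom. Which bonds are new in the product? Two bonds form: C1-N2 joins the carbon end of the nitrile imine to the nitrogen of the cyano group, and N7-C8 joins the nitrogen end of the nitrile imine to the cyano carbon. Does any bond break as drawn? None does. What is gone is the triple bond in each reactant: C1-N3 and N2-C8 are each drawn triple on the left, and on the right each is a bond of the new ring. And what ring do you get? The two molecules close into a triazole, a five-membered ring of three nitrogens and two carbons. The class is one in which two molecules become one; geometries, harmonic frequencies and energies are all computed at B3LYP-D3(BJ)/def2-SVP in the gas phase; a reaction energy here is the product side's energy less the reactant side's, taken between the separate, relaxed molecules of the two sides; free energies are for ideal gases at 298.15 K, each species at 1 atm. This step has an electronic reaction energy of -88.3 kcal/mol; in free energy it stands at -68.8 kcal/mol: a correction of +19.5 kcal/mol. By itself the entropy term is +15.4 kcal/mol: of two molecules' translation and rotation only one molecule's is left in the product; zero-point energy and thermal enthalpy make up the other +4.1 kcal/mol of the correction. For the 22,021 computed steps of whatever class in which two molecules become one, the largest with 28 non-hydrogen atoms, +18.1 kcal/mol is the median correction, and from +16.1 kcal/mol to +19.7 kcal/mol lie four in five; for a step whose class is not counted, that gives: electronic reaction energy plus 18.1 kcal/mol, margin 2.0 kcal/mol. That count is mostly of cycloadditions, though, and a whole class of any kind can lie outside its margin, often at about 15 kcal/mol. Counting this class alone, 63 steps give a median correction of +19.5 kcal/mol, four in five between +18.5 kcal/mol and +20.3 kcal/mol; the step told here stands inside that range. Knowing the class sharpens the estimate: add 19.5 kcal/mol to the electronic reaction energy of a further step to reach the one in free energy, margin 1.0 kcal/mol (how far that range reaches from its median); a margin here is on the correction alone, not on the reaction energy's own accuracy. Here the rule by the count of molecules yields -70.2 kcal/mol and the calculation -68.8 kcal/mol: a gap of 1.4 kcal/mol, inside that rule's margin of 2.0 kcal/mol. The class's rule on this step: -88.3 kcal/mol plus 19.5 kcal/mol gives -68.8 kcal/mol, which is the computed value to the tenth; the nearer estimate is the class's.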